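`CC(=O)[N-:8]/[N+:7](C)=[N:3]/C.Br[C:9]#[CH:6]`

I start with the atoms that react. N8 carries an acetyl group and the formal negative charge. N7 carries a methyl group and the formal positive charge. N3 carries a methyl group too. On the other molecule, bromine sits on C9 and hydrogen on C6. Here is the step as drawn: `CC(=O)[N-:8]/[N+:7](C)=[N:3]/C.Br[C:9]#[CH:6]>>CC(=O)[N:8]1[N:7](C)[N:3](C)[C:9](Br)=[CH:6]1`.

The step drawn here, read from left to right, is a 1,3-dipolar cycloaddition of an azimine to an alkyne.

I read the changes next. N3-C9 forms. N8-C6 forms. N3-N7 drops to a single bond. The triple bond of the alkyne is drawn double on the right, and a five-membered ring closes.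

What should that cost? The forecaster reasoned that the acetyl group would damp the nucleophilicity of N8 somewhat. It reasoned that the cationic N7 would give a high-lying dipole. It expected bromine to polarize the triple bond slightly. The forecaster expected an asynchronous approach with a modest distortion cost. It judged that the barrier would sit in the usual range for reactive dipoles with alkynes.

And the energy of the whole step? The forecaster reasoned that a charge-separated dipole becoming a neutral ring would release a great deal of energy. It expected that release to fall short of an azide cycloaddition giving a triazole.

Now I commit to a convention. Barriers are counted from the separated molecules; unless something else is named they are given in electronic energy, in the gas phase, at ωB97M-V/def2-TZVP//B3LYP-D3(BJ)/def2-SVP. The climb comes to a barrier in electronic energy above the separated molecules at ωB97M-V/def2-TZVP//B3LYP-D3(BJ)/def2-SVP in the gas phase that comes to 13.3 kcal/mol. The blind forecast of 16.0 kcal/mol for the barrier in electronic energy above the separated molecules at ωB97M-V/def2-TZVP//B3LYP-D3(BJ)/def2-SVP in the gas phase came out 2.7 kcal/mol too high.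

Next I move the zero to the complex. From there I have a barrier in electronic energy above the complex of the two partners at ωB97M-V/def2-TZVP//B3LYP-D3(BJ)/def2-SVP in the gas phase that comes to 19.2 kcal/mol. I check the distance between the two zeros on the geometry's own level. Counted from the complex of the two partners the barrier in electronic energy at B3LYP-D3(BJ)/def2-SVP in the gas phase is 7.6 kcal/mol higher than counted from the separated molecules. The depth of the complex is no sharp number here: in a double-zeta basis close partners borrow each other's basis functions, and that lowers both the complex and the transition state by a few kcal/mol against the separated molecules.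

Now I keep the geometries and change the level. On the geometries optimised at B3LYP-D3(BJ)/def2-SVP, the saddle point's and those of the minima on both sides, the barrier in electronic energy above the separated molecules in the gas phase comes to 6.9 kcal/mol at B3LYP-D3(BJ)/def2-SVP, 6.2 kcal/mol at PBE0-D3(BJ)/def2-SVP, 10.4 kcal/mol at ωB97X-D/def2-SVP, 14.9 kcal/mol at ωB97X-D/def2-TZVP and 13.3 kcal/mol at ωB97M-V/def2-TZVP. I take each shift in turn. Set against B3LYP-D3(BJ)/def2-SVP, PBE0-D3(BJ)/def2-SVP//B3LYP-D3(BJ)/def2-SVP moves the barrier, counted from the separated molecules, by 0.7 kcal/mol, which counts as about the same, both in electronic energy in the gas phase. Set against B3LYP-D3(BJ)/def2-SVP, ωB97X-D/def2-SVP//B3LYP-D3(BJ)/def2-SVP raises the barrier, counted from the separated molecules, by 3.5 kcal/mol, both in electronic energy in the gas phase. Set against B3LYP-D3(BJ)/def2-SVP, ωB97X-D/def2-TZVP//B3LYP-D3(BJ)/def2-SVP raises the barrier, counted from the separated molecules, by 8.0 kcal/mol, both in electronic energy in the gas phase.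

The surrounding medium comes last. Going from the gas phase to the SMD (solvation model based on density) continuum model of toluene at B3LYP-D3(BJ)/def2-SVP, in electronic energy, moves the barrier, counted from the separated molecules, by 0.4 kcal/mol, which counts as about the same. Going from the gas phase to a conductor-like polarizable continuum model of toluene at B3LYP-D3(BJ)/def2-SVP, in electronic energy, raises the barrier, counted from the separated molecules, by 1.8 kcal/mol. Going from the gas phase to the SMD (solvation model based on density) continuum model of acetonitrile at B3LYP-D3(BJ)/def2-SVP, in electronic energy, raises the barrier, counted from the separated molecules, by 1.8 kcal/mol. Going from the gas phase to a conductor-like polarizable continuum model of acetonitrile at B3LYP-D3(BJ)/def2-SVP, in electronic energy, raises the barrier, counted from the separated molecules, by 3.3 kcal/mol.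

One question remains: where does the step lead? The path ends on a reaction energy in electronic energy between the minima at the two ends of the path at B3LYP-D3(BJ)/def2-SVP in the gas phase that comes to -60.9 kcal/mol. I also find a reaction energy in electronic energy between the minima at the two ends of the path at ωB97M-V/def2-TZVP//B3LYP-D3(BJ)/def2-SVP in the gas phase that comes to -60.7 kcal/mol. The two sides show a reaction energy in electronic energy between the separate, relaxed molecules of the two sides at ωB97M-V/def2-TZVP//B3LYP-D3(BJ)/def2-SVP in the gas phase that comes to -66.5 kcal/mol. The blind forecast of -40.0 kcal/mol for the reaction energy in electronic energy between the separate, relaxed molecules of the two sides at ωB97M-V/def2-TZVP//B3LYP-D3(BJ)/def2-SVP in the gas phase came out 26.5 kcal/mol too high.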